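The bonds to be made and broken are read from the reaction as drawn: `CN(C)[C@@:2](C)([CH2:5][CH:3]=[CH2:1])[CH:9]=[CH2:4]>>CN(C)/[C:2](C)=[CH:9]/[CH2:4][CH2:1][CH:3]=[CH2:5]`. The step drawn here, read from left to right, is a Cope rearrangement. C1-C4 forms, a new carbon-carbon bond between two methylene ends, and C5-C2 breaks. The reactant is an open chain built on one quaternary carbon, C2, which carries four different groups: a dimethylamino group, a methyl group, an allyl group and a vinyl group. The allyl group runs from the methylene C5 through the methine C3 to the methylene end C1, with its double bond between C3 and C1. The vinyl group consists of the methine C9 and the methylene end C4, with its double bond between C9 and C4. C5 and C9 both stand on C2, so the chain C1, C3, C5, C2, C9, C4 links the two atoms that must bond through the very bond that must break. In the same step C3-C5 rises to a double bond, C2-C9 rises to a double bond, C1-C3 drops to a single bond and C9-C4 drops to a single bond. At the saddle point these six reacting atoms form a ring, in a chair shape. New in the product, again an open chain, are the link between the methylenes C4 and C1 and the double bonds C3-C5, with C5 as a methylene end, and C2-C9. C2 bears the dimethylamino group and the methyl group, and its stereocentre is gone; across the double bond the methyl group stands on the same side as C4. On geometries from B3LYP-D3(BJ)/def2-SVP throughout: electronic energies in the gas phase, with barriers from the reactant at its lowest located minimum. From M06-2X/def2-TZVP to ωB97M-V/def2-TZVP this step's barrier goes from 34.1 kcal/mol to 36.7 kcal/mol: by +2.6 kcal/mol. The 506 steps of its class computed alike show +2.2 kcal/mol in the median for that change, eight of ten between +1.8 kcal/mol and +2.8 kcal/mol: this step lies inside that span. For a next step of this class computed alike: add the class's median to the barrier at M06-2X/def2-TZVP and allow for 0.6 kcal/mol: so near the sum came to the barrier at ωB97M-V/def2-TZVP in eight of ten or more of these steps. This step's own sum, 36.3 kcal/mol, misses its barrier at ωB97M-V/def2-TZVP by 0.4 kcal/mol: within the allowance.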